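Question: for the hydrogen shift `C[C@@H:2](c1ccco1)/[CH:6]=[CH:7]\[CH:3]=[CH2:8]>>C/[C:2](c1ccco1)=[CH:6]/[CH:7]=[CH:3]\[CH3:8]`, what does "the barrier" mean, and how does its value depend on the kind of energy and on the starting point of the count?

Answer. In the reactant `C[C@@H:2](c1ccco1)/[CH:6]=[CH:7]\[CH:3]=[CH2:8]`, C2 bears a methyl group, a furyl ring, the hydrogen H2 and the chain carbon C6. The chain runs from C6 through C7 and C3 to the terminal methylene carbon C8. H2-C2 breaks and H2-C8 forms. C2-C6 rises to a double bond, and so does C7-C3. C6-C7 drops to a single bond, and so does C3-C8. The product `C/[C:2](c1ccco1)=[CH:6]/[CH:7]=[CH:3]\[CH3:8]` carries the methyl group and the furyl ring on a double-bonded C2, and C8 has become a methyl carbon. How high is the saddle point of this step, and from where is it counted?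

A convention comes before any number: barriers are counted from the reactant at its lowest located minimum; unless something else is named they are given in electronic energy, in the gas phase, at ωB97M-V/def2-TZVP//B3LYP-D3(BJ)/def2-SVP. Under that convention the calculation gives a barrier of 37.1 kcal/mol in electronic energy above the reactant at its lowest located minimum at ωB97M-V/def2-TZVP//B3LYP-D3(BJ)/def2-SVP in the gas phase.

Next comes the kind of energy. Zero-point energy is the vibrational energy that a molecule keeps even in its lowest vibrational state. With this term included, the same saddle point shows a barrier of 33.8 kcal/mol in electronic energy with zero-point energy above the reactant at its lowest located minimum at ωB97M-V/def2-TZVP//B3LYP-D3(BJ)/def2-SVP in the gas phase. Thermal terms then lead to a barrier of 33.2 kcal/mol in enthalpy above the reactant at its lowest located minimum at ωB97M-V/def2-TZVP//B3LYP-D3(BJ)/def2-SVP in the gas phase. As for the step to enthalpy as a whole, going from electronic energy to enthalpy at B3LYP-D3(BJ)/def2-SVP in the gas phase lowers the barrier, counted from the reactant at its lowest located minimum, by 3.9 kcal/mol. The harmonic free energy yields a barrier of 35.5 kcal/mol in free energy (harmonic, 1 atm) above the reactant at its lowest located minimum at ωB97M-V/def2-TZVP//B3LYP-D3(BJ)/def2-SVP in the gas phase. What does the standard state do to a step with one reactant molecule? The answer is a barrier of 35.5 kcal/mol in free energy (harmonic, 1 M) above the reactant at its lowest located minimum at ωB97M-V/def2-TZVP//B3LYP-D3(BJ)/def2-SVP in the gas phase.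

Now the starting point of the count. The path that leads away from the saddle point ends on the reactant side in a minimum of its own. For this starting point the computed value is a barrier of 35.6 kcal/mol in electronic energy above the minimum at the reactant end of the path at ωB97M-V/def2-TZVP//B3LYP-D3(BJ)/def2-SVP in the gas phase.

What remains is the treatment of the low modes. With it the saddle point has a barrier of 34.8 kcal/mol in free energy (low modes after Grimme, 1 atm) above the reactant at its lowest located minimum at ωB97M-V/def2-TZVP//B3LYP-D3(BJ)/def2-SVP in the gas phase.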